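In `O=[C:6]1[O:1][C@@H:2]2[CH:9]=[CH:5][C@@:8]1(Cl)[C:10](c1ccco1)=[CH:11]2>>O=[C:6]=[O:1].Cl[c:8]1[cH:5][cH:9][cH:2][cH:11][c:10]1-c1ccco1`, the bonds to be broken are C8-C6 and C2-O1, and no bond between previously unbonded atoms has to be made. As drawn, from left to right, this step is a retro-Diels-Alder loss of carbon dioxide from the bicyclic adduct of a 2-pyrone and an alkyne. The reactant `O=[C:6]1[O:1][C@@H:2]2[CH:9]=[CH:5][C@@:8]1(Cl)[C:10](c1ccco1)=[CH:11]2` has two bridgehead carbons, C2 and C8, linked by three bridges of two atoms each. The first bridge is the lactone unit: C6 carries the carbonyl oxygen and is bonded to C8, while the ring oxygen O1 is bonded to C2. The second bridge is the double bond C5-C9, with C5 attached to C8 and C9 attached to C2. The third bridge is the double bond C10-C11, with C10 attached to C8 and C11 attached to C2. Any two of the three bridges make up a six-membered ring with the bridgeheads, giving three such rings in the drawing. C8 bears a chlorine atom and no hydrogen, and C2 bears one hydrogen. C10 bears a furyl group, attached through the furan carbon next to the furan oxygen, and C5, C9 and C11 each bear one hydrogen. Loss of the lactone bridge gives carbon dioxide `O=[C:6]=[O:1]`, in which O1-C6 rises to a double bond and C6 bears two doubly bonded oxygens. The six carbons left behind make up the new benzene ring of `Cl[c:8]1[cH:5][cH:9][cH:2][cH:11][c:10]1-c1ccco1`, where C8-C5, C8-C10, C9-C2 and C2-C11 gain double-bond character. In that ring, C8 bears the chlorine atom and the adjacent C10 bears the furyl group. Gas phase, electronic energies, barriers from the reactant at its lowest located minimum; the geometries come from B3LYP-D3(BJ)/def2-SVP. This step's barrier is 17.8 kcal/mol at M06-2X/def2-TZVP and 17.6 kcal/mol at ωB97M-V/def2-TZVP: it moves by -0.2 kcal/mol. Its class, 357 steps computed alike, has a median of -0.4 kcal/mol for that change, with eight of ten from -0.7 kcal/mol to -0.1 kcal/mol: this step lies inside that span. The barrier at ωB97M-V/def2-TZVP of a next step computed alike is estimated by its barrier at M06-2X/def2-TZVP with the class's median added, give or take 0.3 kcal/mol: it held in eight of ten or more of these steps. With nothing added this step's barriers at M06-2X/def2-TZVP and at ωB97M-V/def2-TZVP lie 0.2 kcal/mol apart; with the median added the sum reads 17.4 kcal/mol and misses by 0.2 kcal/mol: within the allowance. The 357 steps counted include this step.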